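`C[C:7](=O)[O:8]/[CH:3]=[CH:1]\[CH:2]=[N:5]\c1cccc(Cl)c1>>C[C:7](=O)[N:5](c1cccc(Cl)c1)/[CH:2]=[CH:1]\[CH:3]=[O:8]`

`C[C:7](=O)[O:8]/[CH:3]=[CH:1]\[CH:2]=[N:5]\C1CC1>>C[C:7](=O)[N:5](C1CC1)/[CH:2]=[CH:1]\[CH:3]=[O:8]`

As drawn, from left to right, either reaction is a 1,5-shift of an acyl group from oxygen to nitrogen.

What stays the same in the 3-chlorophenyl member and the cyclopropyl member is the run of five atoms O8, C3, C1, C2 and N5, with an acetyl group on the oxygen end. Each reactant is an enol acetate that also carries an imine. O8 is bonded to the acetyl carbon C7 and to C3, a double bond joins C3 to C1, a single bond joins C1 to C2, and C2 is the imine carbon, double-bonded to the nitrogen N5.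

The bond changes are the same in the two reactions. N5-C7 forms and O8-C7 breaks. Along the run of atoms, C3-O8 rises to a double bond, C1-C3 drops to a single bond, C2-C1 rises to a double bond and N5-C2 drops to a single bond. Each product is an amide: N5 bears the acetyl group, the varied group and C2, and C2 is double-bonded to C1, which carries the aldehyde carbon C3.

The one group that differs sits directly on N5, one of the two atoms of the bond that forms. The bond from N5 to this group is drawn alike on both sides of the reaction. In the 3-chlorophenyl member the group is a benzene ring, attached through one ring carbon, with a chlorine atom two ring positions away from that carbon. In the cyclopropyl member the group is a three-membered ring of carbon atoms.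

One set of geometries, from B3LYP-D3(BJ)/def2-SVP, serves both levels; all barriers here are electronic energies in the gas phase; both members' barriers are counted from the reactant at its lowest located minimum; gaps of 1.0 kcal/mol or less are left uncalled. The 3-chlorophenyl member comes to a barrier of 13.4 kcal/mol at B3LYP-D3(BJ)/def2-SVP, the cyclopropyl member to one of 14.6 kcal/mol; the gap is 1.2 kcal/mol, and the lower barrier is the 3-chlorophenyl member's. The 3-chlorophenyl member's barrier stands at 16.2 kcal/mol and the cyclopropyl member's at 16.6 kcal/mol at ωB97M-V/def2-TZVP, a gap of 0.4 kcal/mol: too close to call. With the change of level the 3-chlorophenyl member's barrier moves by +2.8 kcal/mol and the cyclopropyl member's by +2.0 kcal/mol; the gap between the two, counted as the cyclopropyl member's barrier less the 3-chlorophenyl member's, changes from +1.2 kcal/mol to +0.4 kcal/mol, by 0.8 kcal/mol. Across 171 counted pairs of 150 reactions in this class, a gap moves by 0.5 kcal/mol in the median where a barrier moves by 2.8 kcal/mol (sizes alone), and by 1.2 kcal/mol or less in eight pairs of ten; counted over the 104 pairs whose gap is called at B3LYP-D3(BJ)/def2-SVP: the same order at ωB97M-V/def2-TZVP in 94, the other order in none, too close to call in 10; this pair is among those counted. Where a further pair of the class comes in, the gap at B3LYP-D3(BJ)/def2-SVP stands for the gap at ωB97M-V/def2-TZVP, give or take 1.2 kcal/mol in eight cases of ten; a barrier by itself moves by 2.8 kcal/mol in the median, at least twice as far as a gap (0.5 kcal/mol); what is counted is what the change of level does to a pair's gap, not the error of either level. This pair's own move of the gap, 0.8 kcal/mol, lies within the 1.2 kcal/mol that covers eight cases of ten; the pair's order, called at B3LYP-D3(BJ)/def2-SVP, comes too close to call at ωB97M-V/def2-TZVP.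

How often such an estimate holds was counted on some computed cases of the class; for further cases it may hold less often.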